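The forecaster could see the drawn structures, the list of bonds that change, and the method and medium that the barrier was wanted for. It saw no energy, no distance and no bond order. The reactant is `CNC(=O)C=O`, written with labels as `C[NH:4][C:1](=O)[CH:8]=O`. The product side holds `CN=C=O` and `C=O`.

Reading the drawing is simple enough. N4 bears a methyl group and the hydrogen H4, and it is bonded to the carbonyl carbon C1. C1 is bonded in turn to the aldehyde carbon C8. Between reactant and products, N4-H4 breaks. C1-C8 breaks as well. C8-H4 forms, so H4 sits on nitrogen on one side and on carbon on the other. The drawing also has N4-C1 as a single bond that rises to a double bond. The four reacting atoms N4, H4, C8 and C1 make up a ring of four at the transition state.

The forecaster reasoned that handing a hydrogen from nitrogen to carbon inside such a small ring would be geometrically awkward, and it thought that the orbital overlap would be poor. It expected only limited help from the groups. The methyl group on nitrogen was thought to favour the new double bond and to make the hydrogen somewhat easier to release. The forecaster reasoned that a bond between two acyl carbons should be weak and readily cleaved. It nevertheless expected a high barrier for a four-centre hydrogen transfer in a neutral closed-shell molecule, and it guessed its figure on that footing. The forecaster judged that a high barrier on a roughly balanced reaction should put the transition state in the middle. It therefore expected the carbon-carbon bond to be stretched well beyond its normal length, and it pictured the hydrogen roughly equally shared between nitrogen and carbon.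

Now the geometry from the calculation. The two bonds that break have an N4-H4 distance of 1.02 Å in the reactant as the data set optimised it and a C1-C8 distance of 1.53 Å. The calculated saddle point shows C8-H4 at 1.41 Å and N4-H4 at 1.35 Å and C1-C8 at 2.01 Å at the transition state. The new bond to hydrogen is found with a C8-H4 distance of 1.12 Å in the products as the data set optimised them together.

Lengths say how the ring looks, and bond orders say how much bonding is left in it. For these, bond orders are Wiberg bond orders in the IAO basis and charges are IAO charges, at B3LYP-D3(BJ)/def2-SVP on the data set's geometries. The calculation gives N4-H4 with a bond order of 0.36 at the transition state and C1-C8 with a bond order of 0.34, with C8-H4 with a bond order of 0.37. The bond inside the growing isocyanate unit appears as N4-C1 with a bond order of 1.54. On how far each breaking bond has come: N4-H4 has made 59% of its change in bond order, and C1-C8 has made 63% of its change in bond order. For the forming bond, C8-H4 has made 40% of its change in bond order. Over the set, the three forming and breaking bonds have made 54% of their change in bond order on average.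

The charges give a view of the hydrogen and of the carbon that receives it. The calculation gives H4 with a charge of 0.27 e in the reactant as the data set optimised it and C8 with a charge of 0.22 e. At the saddle point it gives H4 with a charge of 0.27 e at the transition state and C8 with a charge of 0.04 e.

That leaves the energies, and a word on how they are counted: barriers are counted from the reactant as the data set optimised it; unless something else is named they are given in enthalpy, in the gas phase, at B97-D3/def2-mSVP. The energies at B97-D3/def2-mSVP are those of the data set of Grambow, Pattanaik and Green; the set checked that the motion of the imaginary mode fits the bonds that change and reports no path followed down from the saddle point; bond orders, charges and any energy named at B3LYP-D3(BJ)/def2-SVP are ours, on the data set's geometries. For the fragmentation the calculation gives a 77.3 kcal/mol barrier in enthalpy at B97-D3/def2-mSVP in the gas phase (above the reactant as the data set optimised it). Between the two sides it gives a reaction energy of 15.8 kcal/mol in enthalpy at B97-D3/def2-mSVP in the gas phase (between the two sides as the data set optimised them). At this level the calculation puts the reaction further uphill than the roughly balanced one that the forecaster expected. For the way back it gives a reverse barrier of 61.5 kcal/mol in enthalpy at B97-D3/def2-mSVP in the gas phase (above the products as the data set optimised them together, as one complex).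

Now the verdicts, item by item. On the bond from nitrogen to hydrogen: the blind forecast of 1.32 Å for N4-H4 at the transition state came out 0.03 Å too short, which counts as a hit. On the bond between the two carbonyl carbons: the forecast of 2.05 Å for C1-C8 came out 0.04 Å too long, which counts as a hit. On the look of the saddle point: the blind forecast that the transition state would be central holds: this is a central transition state. On the height of the climb: the blind forecast of 56.0 kcal/mol for the barrier in enthalpy at B97-D3/def2-mSVP in the gas phase (above the reactant as the data set optimised it) came out 21.3 kcal/mol too low.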